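Read the two molecules as drawn. In `C1[CH:3]=[CH:8][CH:9]=[CH:7]1` the ring has five atoms: one methylene carbon joins C3 and C7, and C8 and C9 lie between them. In `O=C/[CH:4]=[CH:6]/Cl` the aldehyde group sits on C4 and the chlorine on C6.

Which bonds must change on the way to `O=C[C@H:4]1[C@@H:3]2C[C@@H:7]([CH:9]=[CH:8]2)[C@@H:6]1Cl`? C3-C4 forms and C7-C6 forms. C3-C8, C9-C7 and C4-C6 each drop to a single bond, while C8-C9 rises to a double bond. At the saddle point the reacting atoms form a ring of six atoms, and the path treated is the endo one with the aldehyde's carbonyl group s-cis to the C4-C6 double bond.

How high would one put the climb from the structures alone? The forecaster reasoned that the aldehyde group lowers the empty orbital of the alkene and eases the addition against a bare alkene. It thought that the chlorine pulls and gives back at once, so that its net effect on the barrier should be small. For the reaction energy the forecaster argued that two pi bonds are traded for two sigma bonds, which should make the step strongly downhill. It expected this gain to be tempered by the new bicyclic skeleton and by the enal's lost conjugation.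

A convention comes before any value: energies are given in electronic energy at ωB97M-V/def2-TZVP//B3LYP-D3(BJ)/def2-SVP in the gas phase, unless something else is named, and a barrier is counted from the separated molecules. For the barrier, the blind forecast of 14.0 kcal/mol for the barrier in electronic energy above the separated molecules at ωB97M-V/def2-TZVP//B3LYP-D3(BJ)/def2-SVP in the gas phase lies 0.8 kcal/mol over the calculated value and counts as a hit. Turning to the energy of the whole step, the blind forecast of -27.0 kcal/mol for the reaction energy in electronic energy between the separate, relaxed molecules of the two sides at ωB97M-V/def2-TZVP//B3LYP-D3(BJ)/def2-SVP in the gas phase lies 3.4 kcal/mol over the calculated value.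

From where is the climb counted? The two partners can also meet in a complex, and from that starting point the calculation finds a barrier in electronic energy above the complex of the two partners at ωB97M-V/def2-TZVP//B3LYP-D3(BJ)/def2-SVP in the gas phase that comes to 17.6 kcal/mol. At the level of the geometry itself, counted from the complex of the two partners the barrier in electronic energy at B3LYP-D3(BJ)/def2-SVP in the gas phase is 6.9 kcal/mol higher than counted from the separated molecules. The depth of the complex is no sharp number here: in a double-zeta basis close partners borrow each other's basis functions, and that lowers both the complex and the transition state by a few kcal/mol against the separated molecules.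

What do other levels make of the same saddle point? Side by side, on the geometries optimised at B3LYP-D3(BJ)/def2-SVP, the saddle point's and those of the minima on both sides, the barrier in electronic energy above the separated molecules in the gas phase comes to 7.0 kcal/mol at B3LYP-D3(BJ)/def2-SVP, 16.8 kcal/mol at B3LYP/6-31G(d), 6.6 kcal/mol at B3LYP-D3(BJ)/6-31G(d), 11.0 kcal/mol at ωB97X-D/def2-SVP and 13.2 kcal/mol at ωB97M-V/def2-TZVP. Against the geometry's own level, going from B3LYP-D3(BJ)/def2-SVP to B3LYP/6-31G(d)//B3LYP-D3(BJ)/def2-SVP, in electronic energy in the gas phase, raises the barrier, counted from the separated molecules, by 9.8 kcal/mol. With the other small basis, going from B3LYP-D3(BJ)/def2-SVP to B3LYP-D3(BJ)/6-31G(d)//B3LYP-D3(BJ)/def2-SVP, in electronic energy in the gas phase, moves the barrier, counted from the separated molecules, by 0.4 kcal/mol, which counts as about the same. Finally, going from B3LYP-D3(BJ)/def2-SVP to ωB97X-D/def2-SVP//B3LYP-D3(BJ)/def2-SVP, in electronic energy in the gas phase, raises the barrier, counted from the separated molecules, by 4.0 kcal/mol.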